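A: In `Fc1c(F)c(F)c(N2CC[C:7](=[O+:1][O-:6])[CH2:4]C2)c(F)c1F>>Fc1c(F)c(F)c(N2CC[C:7]([O:1][OH:6])=[CH:4]C2)c(F)c1F` one bond has to be made, H4-O6, and one has to be broken, H4-C4.
B: What else does the drawing change?
A: C4-C7 rises to a double bond and C7-O1 drops to a single bond. O1 bears a formal positive charge and O6 a formal negative one on the left; on the right both are neutral, and C7 carries a hydroperoxide group. The ring has six atoms, and its nitrogen bears a pentafluorophenyl group. As drawn, from left to right, this step is a 1,4-shift of a hydrogen from the syn alkyl group of a carbonyl oxide to its end oxygen.
B: How high is the climb to the saddle point, and how many values can that one saddle point carry? Which way does the figure move with the kind of energy, and how far with the level and the medium?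
A: Start with the bare electronic energy. Energies are given in electronic energy at ωB97M-V/def2-TZVP//B3LYP-D3(BJ)/def2-SVP in the gas phase and a barrier is counted from the minimum at the reactant end of the path, unless something else is named. The calculation gives a barrier of 13.9 kcal/mol at ωB97M-V/def2-TZVP//B3LYP-D3(BJ)/def2-SVP in the gas phase, in electronic energy, above the minimum at the reactant end of the path.
B: And once zero-point energy enters?
A: Then the step has a barrier of 11.0 kcal/mol at ωB97M-V/def2-TZVP//B3LYP-D3(BJ)/def2-SVP in the gas phase, in electronic energy with zero-point energy, above the minimum at the reactant end of the path.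
B: Enthalpy?
A: Enthalpy brings a barrier of 10.7 kcal/mol at ωB97M-V/def2-TZVP//B3LYP-D3(BJ)/def2-SVP in the gas phase, in enthalpy, above the minimum at the reactant end of the path.
B: Free energy?
A: The step comes to a barrier of 11.8 kcal/mol at ωB97M-V/def2-TZVP//B3LYP-D3(BJ)/def2-SVP in the gas phase, in free energy (harmonic, 1 atm), above the minimum at the reactant end of the path.
B: And on changing the standard state?
A: Here we have a barrier of 11.8 kcal/mol at ωB97M-V/def2-TZVP//B3LYP-D3(BJ)/def2-SVP in the gas phase, in free energy (harmonic, 1 M), above the minimum at the reactant end of the path.
B: What is the treatment of low modes after Grimme?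
A: Each vibration's entropy is placed between that of a harmonic oscillator and that of a free rotor, and the softer the vibration, the closer to the rotor, while zero-point energy and enthalpy stay harmonic.
B: What does that treatment give?
A: For the same saddle point we reach a barrier of 11.4 kcal/mol at ωB97M-V/def2-TZVP//B3LYP-D3(BJ)/def2-SVP in the gas phase, in free energy (low modes after Grimme, 1 atm), above the minimum at the reactant end of the path. With the other standard state the figure is a barrier of 11.4 kcal/mol at ωB97M-V/def2-TZVP//B3LYP-D3(BJ)/def2-SVP in the gas phase, in free energy (low modes after Grimme, 1 M), above the minimum at the reactant end of the path.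
B: Now keep the geometries and change the level. What comes out?
A: With the saddle point and the minima on both sides kept as optimised at B3LYP-D3(BJ)/def2-SVP, the barrier in electronic energy above the minimum at the reactant end of the path in the gas phase comes to 15.0 kcal/mol at B3LYP-D3(BJ)/def2-SVP, 17.3 kcal/mol at B3LYP/6-31G(d), 15.0 kcal/mol at M06-2X/def2-TZVP, 13.1 kcal/mol at PBE0-D3(BJ)/def2-SVP and 13.9 kcal/mol at ωB97M-V/def2-TZVP.
B: Against the level of the geometry itself, how does each one stand?
A: Set against B3LYP-D3(BJ)/def2-SVP, B3LYP/6-31G(d)//B3LYP-D3(BJ)/def2-SVP raises the barrier, counted from the minimum at the reactant end of the path, by 2.3 kcal/mol; both barriers are in electronic energy in the gas phase. Set against B3LYP-D3(BJ)/def2-SVP, PBE0-D3(BJ)/def2-SVP//B3LYP-D3(BJ)/def2-SVP lowers the barrier, counted from the minimum at the reactant end of the path, by 1.9 kcal/mol; both barriers are in electronic energy in the gas phase. Set against B3LYP-D3(BJ)/def2-SVP, M06-2X/def2-TZVP//B3LYP-D3(BJ)/def2-SVP moves the barrier, counted from the minimum at the reactant end of the path, by 0.0 kcal/mol: the two values count as about the same; both barriers are in electronic energy in the gas phase.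
B: What does a continuum medium do to the barrier?
A: The calculation covers two media, each with two models. The barrier, counted from the minimum at the reactant end of the path, rises by 1.6 kcal/mol on the way from the gas phase into a conductor-like polarizable continuum model of toluene, at B3LYP-D3(BJ)/def2-SVP, in electronic energy. The barrier, counted from the minimum at the reactant end of the path, rises by 1.2 kcal/mol on the way from the gas phase into the SMD (solvation model based on density) continuum model of toluene, at B3LYP-D3(BJ)/def2-SVP, in electronic energy. The barrier, counted from the minimum at the reactant end of the path, rises by 3.2 kcal/mol on the way from the gas phase into a conductor-like polarizable continuum model of acetonitrile, at B3LYP-D3(BJ)/def2-SVP, in electronic energy. The barrier, counted from the minimum at the reactant end of the path, rises by 2.8 kcal/mol on the way from the gas phase into the SMD (solvation model based on density) continuum model of acetonitrile, at B3LYP-D3(BJ)/def2-SVP, in electronic energy.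
B: Where does the step lead?
A: The step carries a -19.2 kcal/mol reaction energy at B3LYP-D3(BJ)/def2-SVP in the gas phase, in electronic energy, between the minima at the two ends of the path. It also carries a -22.2 kcal/mol reaction energy at ωB97M-V/def2-TZVP//B3LYP-D3(BJ)/def2-SVP in the gas phase, in electronic energy, between the minima at the two ends of the path.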